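`C=C[N:9]=[N+:1]=[N-:4].CC(=O)OCC[C:6]#[CH:8]>>C=C[n:9]1[n:1][n:4][cH:8][c:6]1CCOC(C)=O`

`C=C[N:9]=[N+:1]=[N-:4].FC(F)(F)C[C:6]#[CH:8]>>C=C[n:9]1[n:1][n:4][cH:8][c:6]1CC(F)(F)F`

As drawn, from left to right, either reaction is a 1,3-dipolar cycloaddition of an azide to an alkyne.

The azide stays the same in the acetoxymethyl member and the trifluoromethyl member: it is vinyl azide, a chain of three nitrogens, N9, N1 and N4, with the vinyl group on N9. Each partner is a terminal alkyne, with its triple bond between C6 and C8, a hydrogen on C8 and a carbon chain on C6. In both members, the two end nitrogens of the azide join the two alkyne carbons: N9-C6 forms and N4-C8 forms. As drawn, no bond breaks. C6-C8, the triple bond of the alkyne, ends up as a ring bond, and so does N1-N4.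

The one change lies in the chain on C6. In the acetoxymethyl member, a methylene on C6 carries the acetoxymethyl group, an acetate ester joined through its oxygen to a second methylene. In the trifluoromethyl member, the methylene on C6 carries a trifluoromethyl group instead. Either group sits one atom away from C6, the alkyne carbon that gains a bond to N9.

Each product holds a five-membered triazole ring. In it, N9 bears the vinyl group, the neighbouring C6 bears the side chain, and C8 keeps its hydrogen.

Gaps of 1.0 kcal/mol or less are left uncalled; one set of geometries, from the gas phase, serves both media; electronic energy and the level B3LYP-D3(BJ)/def2-SVP hold for every barrier here; both members' barriers are counted from the separated molecules. The acetoxymethyl member comes to a barrier of 10.7 kcal/mol in the gas phase, the trifluoromethyl member to one of 13.9 kcal/mol; the acetoxymethyl member's is the lower by 3.2 kcal/mol. In a conductor-like polarizable continuum model of acetonitrile, the acetoxymethyl member has a barrier of 13.3 kcal/mol and the trifluoromethyl member one of 15.3 kcal/mol: the acetoxymethyl member has the lower one, by 2.0 kcal/mol. The barriers move by +2.6 kcal/mol for the acetoxymethyl member and by +1.4 kcal/mol for the trifluoromethyl member between the gas phase and the conductor-like model of acetonitrile; the gap between the two, counted as the trifluoromethyl member's barrier less the acetoxymethyl member's, changes from +3.2 kcal/mol to +2.0 kcal/mol, by 1.2 kcal/mol. For the 420 pairs counted in this class, which 327 reactions make up, the same change of medium moves a barrier by 2.0 kcal/mol in the median and a pair's gap by 0.3 kcal/mol, sizes without sign; eight of ten gaps move by 0.8 kcal/mol or less; counted over the 226 pairs whose gap is called in the gas phase: the same order in the conductor-like model of acetonitrile in 185, the other order in none, too close to call in 41; this pair is one of those counted. Should a further pair of this class come up, the gap in the gas phase carries over to the conductor-like model of acetonitrile as it is, within 0.8 kcal/mol in eight cases of ten; a barrier by itself moves by 2.0 kcal/mol in the median, at least twice as far as a gap (0.3 kcal/mol); the 0.8 kcal/mol comes from the spread of the gaps' moves and holds nothing of the error of the continuum model. This pair's gap moves by 1.2 kcal/mol, beyond the 0.8 kcal/mol that eight of ten keep; the acetoxymethyl member has the lower barrier in the gas phase and in the conductor-like model of acetonitrile alike: the order holds.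

How often such an estimate holds was counted on some computed cases of the class; for further cases it may hold less often.

On the same geometries the more reliable ωB97M-V/def2-TZVP gives gas-phase barriers of 18.0 kcal/mol for the acetoxymethyl member and 20.2 kcal/mol for the trifluoromethyl member. In acetonitrile, by the same solvent shifts as above, they become 20.6 kcal/mol for the acetoxymethyl member and 21.6 kcal/mol for the trifluoromethyl member, so there the two barriers are too close to rank.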